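The bonds to be made are those of `CC/[CH:2]=[N+:6](/C)[CH2-:1].COC[N:4]=[CH2:5]>>CC[C@H:2]1[N:6](C)[CH2:1][CH2:5][N:4]1COC`: C2-N4 and C1-C5 form. In the same step C2-N6 drops to a single bond and N4-C5 drops to a single bond. No bond of the drawing is severed. Each of the four products, as drawn, holds a ring of five atoms, two nitrogens and three carbons.

All four members share the imine `[CH2:5]=[N:4]COC`, whose N4 carries the methoxymethyl group and whose C5 is a methylene end. The other reactant has a formal negative charge on C1, a formal positive charge on N6, which also bears a methyl group, and a double bond from N6 to C2. What differs sits on C2, the atom that takes up the new bond to N4. C2 carries the ethyl group in `[CH2-:1]/[N+:6](C)=[CH:2]\CC`, the vinyl group in `C=C/[CH:2]=[N+:6](\[CH2-:1])C`, the cyano group in `[CH2-:1]/[N+:6](C)=[CH:2]\C#N` and the methyl group in `[CH2-:1]/[N+:6](C)=[CH:2]\C`. C1, linked to C2 through N6, bears only hydrogens in every member. As drawn, the members fall into two pairs: in the ethyl and methyl members the atom joined to C2 is a saturated carbon, and in the vinyl and cyano members it is a carbon with a multiple bond, double to carbon in one and triple to nitrogen in the other.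

Two questions stand open. What barrier does each member have? Which other quantity changes from member to member along with it?

For the energies that answer them, unless something else is named, an energy here is an electronic energy at ωB97M-V/def2-TZVP on geometries from B3LYP-D3(BJ)/def2-SVP in the gas phase and a barrier is counted from the separated molecules. Each member's transition state is the exo one; the endo paths are not compared here. The four members then stand, in rising order of the barrier in electronic energy above the separated molecules at ωB97M-V/def2-TZVP//B3LYP-D3(BJ)/def2-SVP in the gas phase: the methyl member, -1.9 kcal/mol, and the ethyl member, -1.6 kcal/mol, and the vinyl member, -1.4 kcal/mol, about the same; the cyano member, 4.8 kcal/mol. Between them the calculation finds a range of 6.7 kcal/mol between the lowest and the highest value of the barrier in electronic energy above the separated molecules at ωB97M-V/def2-TZVP//B3LYP-D3(BJ)/def2-SVP in the gas phase in the series.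

Does the reaction energy go along with the barrier here? Computed, the members run, in rising order of the reaction energy in electronic energy between the separate, relaxed molecules of the two sides at ωB97M-V/def2-TZVP//B3LYP-D3(BJ)/def2-SVP in the gas phase: the ethyl member, -65.6 kcal/mol; the methyl member, -64.4 kcal/mol; the vinyl member, -63.2 kcal/mol; the cyano member, -55.8 kcal/mol.

Next comes the transition state itself; in what stands below, by bond order is meant the Wiberg bond order in the IAO basis, by charge the IAO charge, at B3LYP-D3(BJ)/def2-SVP. Along the path, the transition state is early in all four members.

How long are the two new bonds at that point? The bond to N4 places the members, in rising order of the length of C2-N4 at the transition state: the cyano member, 2.48 Å; the methyl member, 2.57 Å, and the ethyl member, 2.59 Å, about the same; the vinyl member, 2.68 Å. The carbon-carbon bond places them, in rising order of the length of C1-C5 at the transition state: the cyano member, 2.12 Å, and the vinyl member, 2.13 Å, about the same; the methyl member, 2.20 Å, and the ethyl member, 2.23 Å, about the same.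

How far has each new bond come by bond order? At the transition state of the vinyl member, C1-C5 is further along than C2-N4: C1-C5 has covered 39% of the way to its product bond order at the transition state of the vinyl member, and C2-N4 has covered 17% of the way to its product bond order. With the cyano group on C2, C2-N4 has covered 22% of the way to its product bond order at the transition state of the cyano member, and C1-C5 has covered 42% of the way to its product bond order. With the methyl group there, C2-N4 has covered 18% of the way to its product bond order at the transition state of the methyl member, and C1-C5 has covered 34% of the way to its product bond order. With the ethyl group, C2-N4 has covered 16% of the way to its product bond order at the transition state of the ethyl member, and C1-C5 has covered 31% of the way to its product bond order.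

What charge do the two ends of the dipole, C1 and C2, carry at the transition state? The methylene end places the members, in rising order of the charge on C1 at the transition state: the ethyl member, -0.30 e, and the methyl member, -0.30 e, about the same; the vinyl member, -0.25 e; the cyano member, -0.22 e. The two members with a saturated carbon on C2 carry -0.05 e on C2 at the transition state of the methyl member and -0.06 e on C2 at the transition state of the ethyl member. The vinyl member carries -0.08 e on C2 at the transition state of the vinyl member. The cyano member carries -0.14 e on C2 at the transition state of the cyano member.

And the two atoms of the imine? The cyano member has -0.36 e on N4 and -0.14 e on C5, and the methyl member has -0.40 e on N4 at the transition state of the methyl member and -0.15 e on C5.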